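Take the two partners as drawn, and start with what sits on the reacting atoms. In `O=C(C(F)(F)F)[C:3]#[N+:6][S-:2]` the carbon C3 carries a trifluoroacetyl group, whose carbonyl carbon is bonded to a trifluoromethyl group. C3 is triply bonded to N6, which bears the formal positive charge, and N6 is bonded to S2, which bears the formal negative charge. In `CC/[CH:1]=[CH:7]/C=O` a double bond joins C1 and C7. C1 carries an ethyl group and a hydrogen, and C7 carries a formyl group and a hydrogen.

The whole change, as drawn, is `O=C(C(F)(F)F)[C:3]#[N+:6][S-:2].CC/[CH:1]=[CH:7]/C=O>>CC[C@H:1]1[C:3](C(=O)C(F)(F)F)=[N:6][S:2][C@@H:7]1C=O`. The step drawn here, read from left to right, is a 1,3-dipolar cycloaddition of a nitrile sulfide to an alkene.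

Read the bonds off that line with your pencil. Two bonds form: C3-C1 joins the carbon of the nitrile sulfide to the carbon bearing the ethyl group, and S2-C7 joins the sulfur to the carbon bearing the formyl group. C1-C7 drops to a single bond. C3-N6 is drawn triple on the left and double on the right. The trifluoroacetyl, ethyl and formyl groups stay on their carbons. The product as drawn has a five-membered ring holding one nitrogen and one sulfur, and those two ring atoms are bonded to each other. It also has stereocentres at C1 and C7.

Before we walk the path, note that what follows is electronic energy at B3LYP-D3(BJ)/def2-SVP in the gas phase wherever nothing else is named, with each barrier counted from the complex of the two partners. As for the bonds, bond orders are Wiberg bond orders in the IAO basis. The path has a single stage.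

Start with the gap between C3 and C1 and the gap between S2 and C7. 25% into the stretch of the path in which the bonds change, the electronic energy at B3LYP-D3(BJ)/def2-SVP in the gas phase stands at 8.4 kcal/mol above the complex of the two partners; C3-C1 is 2.27 Å long (bond order 0.22), S2-C7 is 2.99 Å long (0.12).

Where does the transition state lie? The transition state lies at 28% of the stretch of the path in which the bonds change. Judged by how far the bond changes have come, the transition state is early.

How high is that barrier? The calculation gives a barrier in electronic energy above the complex of the two partners at B3LYP-D3(BJ)/def2-SVP in the gas phase that comes to 8.5 kcal/mol. Right beside it stands a barrier in electronic energy above the complex of the two partners at ωB97M-V/def2-TZVP//B3LYP-D3(BJ)/def2-SVP in the gas phase that comes to 10.3 kcal/mol.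

Now go on along the path, with your eye on the same atoms, C3 and C1, S2 and C7. 100% into the stretch of the path in which the bonds change, the electronic energy at B3LYP-D3(BJ)/def2-SVP in the gas phase stands at 29.8 kcal/mol below the complex of the two partners; C3-C1 is 1.53 Å long (bond order 0.96), S2-C7 is 2.06 Å long (0.84).

Note that the point at 100% of that stretch is not the path's end: its energy stands 6.7 kcal/mol above the minimum at the product end of the path. The step comes to a reaction energy of -36.5 kcal/mol in electronic energy between the minima at the two ends of the path at B3LYP-D3(BJ)/def2-SVP in the gas phase. For steps much like this one the more reliable ωB97M-V/def2-TZVP puts the reaction energy about 11 kcal/mol lower than B3LYP-D3(BJ)/def2-SVP does, which would make it about -48 kcal/mol for this step.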